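Start with what sits around the reacting atoms in `C1CC([S@:6]([S:1][CH3:7])=[O:8])C1>>[CH2:7]=[S:1].C1CC([S:6][OH:8])C1`. You can see that S6 carries O8 and a cyclobutyl ring, and that it is bonded to S1. S1 carries the methyl carbon C7, and H7 is one of the hydrogens on C7.

The step drawn here, read from left to right, is a syn elimination of a thiosulfinate over five centres, giving a thiocarbonyl compound and a sulfenic acid.

Which bonds change? H7-O8 forms, while H7-C7 and S1-S6 break. C7-S1 rises to a double bond, and S6-O8 drops to a single bond. At the transition state the reacting atoms form a ring of five atoms: H7, C7, S1, S6 and O8.

How high should the climb be? The forecaster reasoned that S1-S6 would be weaker than a carbon-sulfur bond. It reasoned that the methyl carbon would leave O8 an open approach. The forecaster argued that the hydrogen transfer would still be the main event. The forecaster expected the new carbon-sulfur double bond to be only partly formed at the saddle point. The cyclobutyl group was expected to act as a spectator.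

And the whole step? The forecaster reasoned that a strong carbon-hydrogen bond and the sulfur-sulfur bond would be traded for a weak oxygen-hydrogen bond and a weak carbon-sulfur pi bond. The forecaster expected neither product to be stabilised. It expected the electronic energy to go uphill.

Now you need a convention for the numbers: unless the sentence names something else, read every energy as electronic energy at ωB97M-V/def2-TZVP on geometries from B3LYP-D3(BJ)/def2-SVP in the gas phase and every barrier as measured from the reactant at its lowest located minimum. The calculation arrives at a barrier of 28.0 kcal/mol at ωB97M-V/def2-TZVP//B3LYP-D3(BJ)/def2-SVP in the gas phase, in electronic energy, above the reactant at its lowest located minimum. On the height of the climb, the blind forecast of 27.0 kcal/mol for the barrier in electronic energy above the reactant at its lowest located minimum at ωB97M-V/def2-TZVP//B3LYP-D3(BJ)/def2-SVP in the gas phase lies 1.0 kcal/mol under the calculated value and counts as a hit.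

From where do you count? The minimum at the reactant end of the path is a starting point of its own, and from it comes a barrier of 28.0 kcal/mol at ωB97M-V/def2-TZVP//B3LYP-D3(BJ)/def2-SVP in the gas phase, in electronic energy, above the minimum at the reactant end of the path.

Now keep the geometries and change the level. The barrier in electronic energy above the reactant at its lowest located minimum in the gas phase, always with the saddle point and the minima on both sides as optimised at B3LYP-D3(BJ)/def2-SVP, comes to 17.7 kcal/mol at B3LYP-D3(BJ)/def2-SVP, 20.8 kcal/mol at M06-2X/6-311+G(d,p), 18.2 kcal/mol at PBE0-D3(BJ)/def2-SVP, 25.7 kcal/mol at PBE0-D3(BJ)/def2-TZVP and 28.0 kcal/mol at ωB97M-V/def2-TZVP.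

What does each change look like against the geometry's own level? From B3LYP-D3(BJ)/def2-SVP to PBE0-D3(BJ)/def2-SVP//B3LYP-D3(BJ)/def2-SVP the barrier, counted from the reactant at its lowest located minimum, moves by 0.5 kcal/mol: the two values count as about the same; both barriers are in electronic energy in the gas phase. Next, from B3LYP-D3(BJ)/def2-SVP to M06-2X/6-311+G(d,p)//B3LYP-D3(BJ)/def2-SVP the barrier, counted from the reactant at its lowest located minimum, rises by 3.1 kcal/mol; both barriers are in electronic energy in the gas phase. Finally, from B3LYP-D3(BJ)/def2-SVP to PBE0-D3(BJ)/def2-TZVP//B3LYP-D3(BJ)/def2-SVP the barrier, counted from the reactant at its lowest located minimum, rises by 8.0 kcal/mol; both barriers are in electronic energy in the gas phase.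

Where does the step lead? The path ends with a 22.7 kcal/mol reaction energy at ωB97M-V/def2-TZVP//B3LYP-D3(BJ)/def2-SVP in the gas phase, in electronic energy, between the minima at the two ends of the path. The geometry's own level gives a 13.4 kcal/mol reaction energy at B3LYP-D3(BJ)/def2-SVP in the gas phase, in electronic energy, between the minima at the two ends of the path. The products, once apart, give a 26.3 kcal/mol reaction energy at ωB97M-V/def2-TZVP//B3LYP-D3(BJ)/def2-SVP in the gas phase, in electronic energy, between the separate, relaxed molecules of the two sides. The blind forecast of 12.0 kcal/mol for the reaction energy in electronic energy between the separate, relaxed molecules of the two sides at ωB97M-V/def2-TZVP//B3LYP-D3(BJ)/def2-SVP in the gas phase lies 14.3 kcal/mol under the calculated value.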